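Which bonds have to be made and broken in `Cl[c:7]1[cH:5][cH:4][c:12]([O:8][CH2:13][CH:11]=[CH2:3])[cH:6][cH:2]1>>Cl[C:7]1=[CH:5][C@@H:4]([CH2:3][CH:11]=[CH2:13])[C:12](=[O:8])[CH:6]=[CH:2]1`?

The bond to be made is C4-C3, and the bond to be broken is O8-C13. The step drawn here, read from left to right, is a Claisen-type [3,3]-sigmatropic rearrangement of an allyl vinyl or allyl aryl ether, sulfide or amine. The reactant is an allyl aryl ether: a benzene ring carries chlorine on C7 and, para to it on C12, the oxygen O8. From O8 runs the allyl chain, with the methylene C13 on the oxygen, then C11, then the methylene end C3. C4 is a ring carbon next to C12 and bears one hydrogen. The product is a cyclohexadienone with a stereocentre at C4, where the chain is attached through C3 and ends in the methylene C13. In the chain, C13-C11 rises to a double bond and C11-C3 drops to a single bond. C12-O8 rises to a double bond, the carbonyl of the ketone. In the ring, C4-C12, C4-C5, C12-C6 and C7-C2 each drop to a single bond, while C5-C7 and C2-C6 each rise to a double bond.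

Each barrier stands above the reactant at its lowest located minimum; a solvent model enters by single points alone, on the geometries optimised in the gas phase; the level is B3LYP-D3(BJ)/def2-SVP throughout, and the kind of energy is electronic. For this step the calculation gives a barrier of 34.6 kcal/mol in the gas phase and of 33.7 kcal/mol in a conductor-like polarizable continuum model of toluene, a shift of -0.9 kcal/mol with the change of medium. With 2,229 steps of this class counted, the same change of medium shifts the barrier by -0.6 kcal/mol in the median, and by -1.1 kcal/mol to -0.1 kcal/mol in eight of ten; this step belongs to those counted and lies within that span. If a further step of this class is in question, take 0.6 kcal/mol off the value in the gas phase, and the result estimates that step's barrier in the conductor-like model of toluene, the margin being 0.5 kcal/mol, the span's greatest distance from the median; the margin speaks of the shift alone and leaves open whether the continuum model is right; the margin of this class is larger than half of its median shift (0.5 kcal/mol against 0.6 kcal/mol): in eight of ten counted steps the barrier shifts the same way, by -1.1 kcal/mol at one end and -0.1 kcal/mol at the other. On the present step 34.6 kcal/mol less 0.6 kcal/mol comes out at 34.0 kcal/mol; computed in the conductor-like model of toluene, the barrier is 33.7 kcal/mol, a distance of 0.3 kcal/mol, inside the margin; with nothing taken off the gap would be 0.9 kcal/mol.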